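A: Look at `C[C@H:9]1[CH:2]=[C:3](Cl)[CH2:8][O:4][C:6]1=O>>C/[CH:9]=[CH:2]\[C:3](Cl)=[CH2:8].O=[C:6]=[O:4]`. A methyl group sits on C9 and a chlorine sits on C3. C6 is the carbonyl carbon, joined to C9 and to the ring oxygen O4, and O4 is joined to the methylene carbon C8. The ring has six atoms.

B: Which bonds change?

A: C9-C6 breaks and C8-O4 breaks. C6 and O4 leave as carbon dioxide, where O4-C6 rises to a double bond. In the remaining four carbons, C9-C2 rises to a double bond, C3-C8 rises to a double bond, and C2-C3 drops to a single bond. The step drawn here, read from left to right, is a retro-hetero-Diels-Alder loss of carbon dioxide from a 3,6-dihydro-2-pyranone to a diene.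

B: What would one forecast for the climb?

A: The forecaster reasoned that two ring single bonds must stretch before the new double bonds can form. It expected the methyl group on C9 to ease the barrier somewhat.

B: And for the overall energy change?

A: The forecaster judged that the second carbon-oxygen double bond, the new carbon-carbon double bond and the diene conjugation should outweigh the two single bonds lost. It expected a downhill reaction in electronic energy.

B: Now the calculation, please.

A: Unless something else is named, an energy here is an electronic energy at ωB97M-V/def2-TZVP on geometries from B3LYP-D3(BJ)/def2-SVP in the gas phase, and a barrier is counted from the reactant at its lowest located minimum. The calculation gives a 53.1 kcal/mol barrier in electronic energy above the reactant at its lowest located minimum at ωB97M-V/def2-TZVP//B3LYP-D3(BJ)/def2-SVP in the gas phase. The blind forecast of 37.0 kcal/mol for the barrier in electronic energy above the reactant at its lowest located minimum at ωB97M-V/def2-TZVP//B3LYP-D3(BJ)/def2-SVP in the gas phase came out 16.1 kcal/mol too low.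

B: And with zero-point energy included?

A: That step brings a 50.4 kcal/mol barrier in electronic energy with zero-point energy above the reactant at its lowest located minimum at ωB97M-V/def2-TZVP//B3LYP-D3(BJ)/def2-SVP in the gas phase. The next kind of energy in the row has a 50.6 kcal/mol barrier in enthalpy above the reactant at its lowest located minimum at ωB97M-V/def2-TZVP//B3LYP-D3(BJ)/def2-SVP in the gas phase.

B: And the free energy of activation?

A: Here the calculation arrives at a 51.7 kcal/mol barrier in free energy (harmonic, 1 atm) above the reactant at its lowest located minimum at ωB97M-V/def2-TZVP//B3LYP-D3(BJ)/def2-SVP in the gas phase. The free energy of activation is the free energy of the transition state minus that of the reactant, the quantity that enters the rate of the step.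

B: What about the low modes?

A: Their treatment brings a 50.8 kcal/mol barrier in free energy (low modes after Grimme, 1 atm) above the reactant at its lowest located minimum at ωB97M-V/def2-TZVP//B3LYP-D3(BJ)/def2-SVP in the gas phase. For the other standard state the two values are a 51.7 kcal/mol barrier in free energy (harmonic, 1 M) above the reactant at its lowest located minimum at ωB97M-V/def2-TZVP//B3LYP-D3(BJ)/def2-SVP in the gas phase and a 50.8 kcal/mol barrier in free energy (low modes after Grimme, 1 M) above the reactant at its lowest located minimum at ωB97M-V/def2-TZVP//B3LYP-D3(BJ)/def2-SVP in the gas phase.

B: Where does the step lead?

A: The path ends at a reaction energy of -1.7 kcal/mol in electronic energy between the minima at the two ends of the path at ωB97M-V/def2-TZVP//B3LYP-D3(BJ)/def2-SVP in the gas phase. The geometry method has a reaction energy of -2.4 kcal/mol in electronic energy between the minima at the two ends of the path at B3LYP-D3(BJ)/def2-SVP in the gas phase.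

B: And once the products have parted?

A: Then the calculation has a reaction energy of 3.1 kcal/mol in electronic energy between the separate, relaxed molecules of the two sides at ωB97M-V/def2-TZVP//B3LYP-D3(BJ)/def2-SVP in the gas phase. The blind forecast of -12.0 kcal/mol for the reaction energy in electronic energy between the separate, relaxed molecules of the two sides at ωB97M-V/def2-TZVP//B3LYP-D3(BJ)/def2-SVP in the gas phase came out 15.1 kcal/mol too low.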